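`FC(F)C[C:6](CC(F)F)=[S:7].C[C:4]1(C(F)(F)F)[O:3][O:1]1`

Notes to self, starting from the drawing. C6 carries two identical side chains, each a methylene end capped by a difluoromethyl group, and S7 is double-bonded to C6. The other molecule has a three-membered ring. In that molecule C4 bears a methyl group and a trifluoromethyl group, and it is bonded to both O1 and O3, which are also bonded to each other. The reaction as drawn: `FC(F)C[C:6](CC(F)F)=[S:7].C[C:4]1(C(F)(F)F)[O:3][O:1]1>>FC(F)C[C:6](CC(F)F)=[S:7]=[O:3].C[C:4](C(F)(F)F)=[O:1]`. As drawn, from left to right, this step is an oxidation of a thiocarbonyl compound at sulfur to a sulfine by a dioxirane. Reading the two sides against each other, S7-O3 forms, O3-O1 breaks and O3-C4 breaks. O1-C4 rises to a double bond, and O3 ends up on S7.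

How high should the barrier be? The forecaster pictured the sulfur lone pair flowing into the antibonding orbital of the peroxide linkage. It reasoned that the trifluoromethyl group would pull electron density off the ring and so lower the barrier. It thought the thiocarbonyl sulfur an eager, soft nucleophile. It expected the two difluoromethyl-bearing side chains to blunt that nucleophilicity a little.

And the reaction energy? The forecaster reasoned that the gain would come from opening the ring, from trading a feeble oxygen-oxygen bond for a strong carbon-oxygen double bond, and from the new sulfur-oxygen bond. It expected a sulfine to gain somewhat less than a sulfoxide would, because the sulfur is already doubly bound to carbon.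

Now the numbers. Unless something else is named, an energy here is an electronic energy at ωB97M-V/def2-TZVP on geometries from B3LYP-D3(BJ)/def2-SVP in the gas phase and a barrier is counted from the separated molecules. The calculation finds a barrier that comes to 8.8 kcal/mol above the separated molecules, in electronic energy at ωB97M-V/def2-TZVP//B3LYP-D3(BJ)/def2-SVP in the gas phase. The blind forecast of 9.0 kcal/mol for the barrier in electronic energy above the separated molecules at ωB97M-V/def2-TZVP//B3LYP-D3(BJ)/def2-SVP in the gas phase proved 0.2 kcal/mol too high, which counts as a hit.

Same saddle point, other kinds of energy. Zero-point energy is the next rung, with a barrier that comes to 8.8 kcal/mol above the separated molecules, in electronic energy with zero-point energy at ωB97M-V/def2-TZVP//B3LYP-D3(BJ)/def2-SVP in the gas phase. Enthalpy brings a barrier that comes to 8.9 kcal/mol above the separated molecules, in enthalpy at ωB97M-V/def2-TZVP//B3LYP-D3(BJ)/def2-SVP in the gas phase. Free energy gives a barrier that comes to 21.8 kcal/mol above the separated molecules, in free energy (harmonic, 1 atm) at ωB97M-V/def2-TZVP//B3LYP-D3(BJ)/def2-SVP in the gas phase. Treating the low modes separately yields a barrier that comes to 22.8 kcal/mol above the separated molecules, in free energy (low modes after Grimme, 1 atm) at ωB97M-V/def2-TZVP//B3LYP-D3(BJ)/def2-SVP in the gas phase.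

The standard state of a free energy for dissolved species fixes every species at unit molar concentration, in place of a fixed pressure. On that footing the saddle point stands at a barrier that comes to 19.9 kcal/mol above the separated molecules, in free energy (harmonic, 1 M) at ωB97M-V/def2-TZVP//B3LYP-D3(BJ)/def2-SVP in the gas phase. The low-mode variant comes out as a barrier that comes to 20.9 kcal/mol above the separated molecules, in free energy (low modes after Grimme, 1 M) at ωB97M-V/def2-TZVP//B3LYP-D3(BJ)/def2-SVP in the gas phase.

Where the step leads. The path ends with a -61.7 kcal/mol reaction energy between the minima at the two ends of the path, in electronic energy at ωB97M-V/def2-TZVP//B3LYP-D3(BJ)/def2-SVP in the gas phase. The geometry method gives a -53.2 kcal/mol reaction energy between the minima at the two ends of the path, in electronic energy at B3LYP-D3(BJ)/def2-SVP in the gas phase. The relaxed molecules show a -57.7 kcal/mol reaction energy between the separate, relaxed molecules of the two sides, in electronic energy at ωB97M-V/def2-TZVP//B3LYP-D3(BJ)/def2-SVP in the gas phase. The blind forecast of -57.0 kcal/mol for the reaction energy in electronic energy between the separate, relaxed molecules of the two sides at ωB97M-V/def2-TZVP//B3LYP-D3(BJ)/def2-SVP in the gas phase proved 0.7 kcal/mol too high, which counts as a hit.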